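Which bonds have to be made and broken between the labelled atoms of `COc1ccc([C:9]#[N+:1][CH2-:2])cc1.NC(=O)[CH:6]=[CH2:4]>>COc1ccc([C:9]2=[N:1][CH2:2][CH2:4][C@@H:6]2C(N)=O)cc1`? The step drawn here, read from left to right, is a 1,3-dipolar cycloaddition of a nitrile ylide to an alkene. The new bonds on the product side are C9-C6 and C2-C4. The nitrile ylide, `COc1ccc([C:9]#[N+:1][CH2-:2])cc1`, is a chain of three atoms: C9, N1 and C2. C9 carries a para-methoxyphenyl group and is drawn with a triple bond to N1. N1 bears the formal positive charge and is joined by a single bond to C2, a methylene end with the formal negative charge. The alkene, `NC(=O)[CH:6]=[CH2:4]`, offers two carbons. C6 carries one hydrogen and the amide group, whose nitrogen has two hydrogens, and C4 is the terminal methylene carbon. The product side holds one molecule, `COc1ccc([C:9]2=[N:1][CH2:2][CH2:4][C@@H:6]2C(N)=O)cc1`. It contains a five-membered ring with one nitrogen atom in it. That ring runs from C9 through N1, C2, C4 and C6 and back to C9. Of the bonds between atoms, none is gone entirely, and C6-C4 drops to a single bond. The triple bond of the ylide appears in the ring as a carbon-nitrogen double bond, and the product is drawn with no formal charges. C2 and C4 are now neighbouring methylene carbons of the ring. C6 is a stereocentre, drawn as one configuration, with hydrogen, the amide group, C9 and C4 as its four substituents.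

By reaction energy is meant the difference between the separate, relaxed molecules of the two sides; the two levels differ in how the energy is computed, not in the structures: the geometries are those of B3LYP-D3(BJ)/def2-SVP; the comparison is of electronic energies in the gas phase. The reaction energy of this step is -72.5 kcal/mol at B3LYP-D3(BJ)/def2-SVP, -67.2 kcal/mol at B3LYP-D3(BJ)/def2-TZVP; that is a shift of +5.3 kcal/mol. In this class, with 262 steps counted, the median shift is +4.9 kcal/mol and eight of ten fall between +4.1 kcal/mol and +5.8 kcal/mol; this step, one of those counted, lies inside that span. For a further step in this class, the reaction energy at B3LYP-D3(BJ)/def2-TZVP is estimated as the one at B3LYP-D3(BJ)/def2-SVP plus 4.9 kcal/mol; 0.9 kcal/mol is the margin (how far that span reaches from its median); the margin is on the shift between the two levels alone, not on how accurate either level is. On this step: -72.5 kcal/mol plus 4.9 kcal/mol gives -67.6 kcal/mol, against -67.2 kcal/mol at B3LYP-D3(BJ)/def2-TZVP; the two values lie 0.4 kcal/mol apart, inside the margin. B3LYP-D3(BJ)/def2-TZVP puts this step's reaction energy too high: on the same geometries ωB97M-V/def2-TZVP gives -78.4 kcal/mol.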